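Question: for the step `c1ccc([N+:4](=[CH2:7])[O-:1])cc1.CC[C:6]#[CH:8]>>CC[C:6]1=[CH:8][CH2:7][N:4](c2ccccc2)[O:1]1`, how high is the barrier, how long are the forming bonds at the transition state, and what does that transition state look like?

The forecaster reasoned that a nitrone carbon with no substituent would meet an alkyne carbon that carries only hydrogen. As drawn, from left to right, this step is a 1,3-dipolar cycloaddition of a nitrone to an alkyne. Partner A is `[CH2:7]=[N+:4]([O-:1])c1ccccc1`, which bears O1, N4 and C7, and partner B is `[CH:8]#[C:6]CC`, which bears C6 and C8. In partner A, N4 carries the phenyl ring and is bonded to O1 and to C7, and C7 is a methylene end. In partner B, C8 is the terminal alkyne carbon with its one hydrogen, and C6 bears the ethyl group. C7-C8 forms and O1-C6 forms. C7-N4 drops to a single bond. The product is a five-membered ring holding one nitrogen and one oxygen, with a double bond between its two former alkyne carbons.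

The forecaster expected the ethyl group on C6 to make O1-C6 reluctant to close. It reasoned that C7-C8 would therefore be the shorter of the two forming bonds at the transition state. The forecaster judged an alkyne to be a poorer partner for a nitrone than an alkene. It reasoned that partner B would get no help from an activating group. It thought the phenyl group on N4 would lower the reactivity of the dipole slightly. The forecaster expected the gain from forming the new ring to work the other way. It judged that these effects would fix the height of the barrier. The forecaster concluded that long forming bonds and an alkyne still close to linear would mark an early transition state.

Turning to the calculation, the level is ωB97M-V/def2-TZVP//B3LYP-D3(BJ)/def2-SVP in the gas phase, the energies are given in electronic energy and a barrier is counted from the complex of the two partners, unless something else is named. The path has a single stage. In the ring, the calculation gives C7-C8 measuring 1.50 Å at the product end of the path, and the saddle point has C7-C8 measuring 2.20 Å at the transition state. The forecast of 2.20 Å for C7-C8 is exactly the calculated value and counts as a hit. The same pair for the other new bond is O1-C6 measuring 1.36 Å at the product end of the path and O1-C6 measuring 2.24 Å at the transition state. For the carbon-oxygen bond, the forecast of 2.40 Å for O1-C6 is 0.16 Å longer than the calculated value.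

How far have the bonds come at this point? The bond orders are of Wiberg's kind, in the IAO basis and the charges are IAO charges, at B3LYP-D3(BJ)/def2-SVP. The optimised structure carries a C7-C8 bond order of 0.33 at the transition state and an O1-C6 bond order of 0.24. The bonds within the two partners stand at a C7-N4 bond order of 1.38, a C8-C6 bond order of 2.53 and an N4-O1 bond order of 1.23. C7-C8 has made 32% of its change in bond order, and O1-C6 has made 23% of its change in bond order. Over both bonds, the two forming bonds have made 28% of their change in bond order on average, and the computed structure has a synchronicity of 0.83 at the transition state. On the look of the transition state, the blind forecast that the transition state would be early holds: this is an early transition state.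

The frontier orbitals come next, with the HOMO of partner A at -6.2 eV at B3LYP-D3(BJ)/def2-SVP and the LUMO of partner A at -1.6 eV at B3LYP-D3(BJ)/def2-SVP, and for the alkyne the HOMO of partner B at -7.3 eV at B3LYP-D3(BJ)/def2-SVP and the LUMO of partner B at 1.0 eV at B3LYP-D3(BJ)/def2-SVP. The gap from the HOMO of partner B to the LUMO of partner A at B3LYP-D3(BJ)/def2-SVP, 5.7 eV, is smaller than the gap from the HOMO of partner A to the LUMO of partner B at B3LYP-D3(BJ)/def2-SVP, 7.2 eV. Across the two partners the calculation finds a net charge of -0.01 e on partner A at the transition state and a net charge of 0.01 e on partner B at the transition state.

What does it cost to bring the partners into the saddle-point geometry? The electronic distortion energy of partner A at B3LYP-D3(BJ)/def2-SVP in the gas phase, 8.6 kcal/mol, and that of partner B, 7.9 kcal/mol, are about the same. Against that stands an electronic interaction energy of -11.7 kcal/mol between the two distorted partners at the transition state at B3LYP-D3(BJ)/def2-SVP in the gas phase. The 8.6 kcal/mol of electronic energy to distort partner A, the 7.9 kcal/mol of electronic energy to distort partner B and the electronic interaction energy of -11.7 kcal/mol between them add up to the barrier of 4.8 kcal/mol in electronic energy above the separated molecules at B3LYP-D3(BJ)/def2-SVP in the gas phase.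

The whole step comes with a -49.8 kcal/mol reaction energy at ωB97M-V/def2-TZVP//B3LYP-D3(BJ)/def2-SVP in the gas phase, in electronic energy, between the minima at the two ends of the path. On the height of the climb, the calculation arrives at a barrier of 14.9 kcal/mol at ωB97M-V/def2-TZVP//B3LYP-D3(BJ)/def2-SVP in the gas phase, in electronic energy, above the complex of the two partners. The blind forecast of 17.0 kcal/mol for the barrier in electronic energy above the complex of the two partners at ωB97M-V/def2-TZVP//B3LYP-D3(BJ)/def2-SVP in the gas phase lies 2.1 kcal/mol over the calculated value.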